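What does one cyanomethyl group do to a ring closure when it sits on the very carbon that takes on a new bond?

Let us draw the parent reaction and read it from left to right: `[CH:4]#[N+:5][S-:8].C/[N:6]=[CH:3]/CC(F)F>>C[N:6]1[CH:4]=[N:5][S:8][C@H:3]1CC(F)F`. On the left stands `[CH:4]#[N+:5][S-:8]`, a short chain of carbon, nitrogen and sulfur, with a formal positive charge on N5 and a formal negative charge on S8. Beside it we put `C/[N:6]=[CH:3]/CC(F)F`, with its double bond between N6 and C3. Two bonds form, as drawn: C4-N6 and S8-C3. Each end of the chain meets one end of that double bond, and N6-C3 drops to a single bond while C4-N5 drops from a triple to a double bond. We end at `CN1C=NS[C@H]1CC(F)F`, which holds a five-membered ring.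

Now we make the one change. The hydrogen on C4 gives way to a cyanomethyl group, and the chain becomes `N#CC[C:4]#[N+:5][S-:8]`. The other molecule stays exactly as it was, and the product is now `C[N:6]1[C:4](CC#N)=[N:5][S:8][C@H:3]1CC(F)F`. We call the two reactions the hydrogen member and the cyanomethyl member. Notice the position: the group stands directly on C4, one of the atoms that receives a new bond.

We have two questions on the board. How high is the barrier in each member? And where does each reaction end? We fix our terms here: unless something else is named, barriers are counted from the separated molecules and given in electronic energy, in the gas phase, at ωB97M-V/def2-TZVP//B3LYP-D3(BJ)/def2-SVP. With that agreed, we take the barrier. From the hydrogen member to the cyanomethyl member the barrier in electronic energy above the separated molecules at ωB97M-V/def2-TZVP//B3LYP-D3(BJ)/def2-SVP in the gas phase goes down by 4.6 kcal/mol, from 3.3 kcal/mol to -1.3 kcal/mol.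

Let us keep both figures on the board and walk over to the saddle points. One more convention comes in here: bond orders are Wiberg bond orders in the IAO basis, at B3LYP-D3(BJ)/def2-SVP. Where on the path does each saddle point stand? The transition state is early in both members. The change sits on C4. The bond to ask about is C4-N6. Has it reached a different stage in the cyanomethyl member? Then we ask the same of S8-C3, at the other end of the chain, and we ask how evenly the two new bonds grow. The calculation finds that the two members are about the same in the mean share of their change in bond order that the two forming bonds have made, the share of its change in bond order that C4-N6 has made, the share of its change in bond order that S8-C3 has made and the synchronicity, all at the transition state.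

We walk on to the end of the path. Where does each step finish? The reaction energy in electronic energy between the separate, relaxed molecules of the two sides at ωB97M-V/def2-TZVP//B3LYP-D3(BJ)/def2-SVP in the gas phase for the hydrogen member, -50.6 kcal/mol, is higher than that for the cyanomethyl member, -55.9 kcal/mol.

One line remains for the board, the pair of barriers from the geometry optimisations themselves: the barrier in electronic energy above the separated molecules at B3LYP-D3(BJ)/def2-SVP in the gas phase for the cyanomethyl member, -6.4 kcal/mol, is lower than that for the hydrogen member, -0.1 kcal/mol.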